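`c1ccc([C:5]#[N+:6][S-:7])cc1.CCCC[C:8]#[CH:1]>>CCCC[c:8]1[c:5](-c2ccccc2)[n:6][s:7][cH:1]1`

`c1ccc([C:5]#[N+:6][S-:7])cc1.FC(F)(F)C[C:8]#[CH:1]>>FC(F)(F)C[c:8]1[c:5](-c2ccccc2)[n:6][s:7][cH:1]1`

The two reactions shown share their class: either one, taken from left to right as drawn, is a 1,3-dipolar cycloaddition of a nitrile sulfide to an alkyne.

The propyl member and the trifluoromethyl member differ in one group: a propyl group in the one stands where a trifluoromethyl group stands in the other. The left-hand side of each holds two molecules. One is the nitrile sulfide, common to both members: a phenyl ring on C5, C5 joined to N6 by a triple bond, and N6 joined to S7, with a formal positive charge on N6 and a formal negative charge on S7. The other is a terminal alkyne, its triple bond between C8 and C1, with hydrogen on C1 and a side chain on C8. The right-hand side of each is one molecule, built on a five-membered ring and free of formal charges. The ring runs from C1 through S7, N6, C5 and C8 back to C1. Two bonds form: C5-C8 and S7-C1. C5-N6 and C8-C1, each a triple bond on the left, are ring bonds on the right. The changed group belongs to the side chain. It is bonded to a methylene carbon, and that methylene carbon is bonded to C8, so the group stands one carbon away from an atom whose bonds change, on both sides of each reaction.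

Reaction energies are ranked with their signs, the more negative being the lower, and not ranked at 1.0 kcal/mol or less apart; one definition serves both members: right-hand side less left-hand side, taken between the separate, relaxed molecules of the two sides; what is compared throughout is the reaction energy at B3LYP-D3(BJ)/def2-SVP in the gas phase; neither kind of energy has structures of its own: structures and harmonic frequencies are those of B3LYP-D3(BJ)/def2-SVP; free energy is meant at 298.15 K, with each molecule as an ideal gas at 1 atm; where two molecules become one, the free motion of two is traded for vibration in one, and the entropy so lost puts the reaction energy in free energy above the electronic one. The propyl member has a reaction energy of -77.3 kcal/mol in electronic energy, the trifluoromethyl member one of -80.6 kcal/mol: a difference of 3.3 kcal/mol, and the trifluoromethyl member lies lower. In free energy the propyl member shows a reaction energy of -58.8 kcal/mol, the trifluoromethyl member one of -62.2 kcal/mol: a difference of 3.4 kcal/mol, and the trifluoromethyl member lies lower. The trifluoromethyl member's reaction energy less the propyl member's equals the energy of an exchange on paper, in which the trifluoromethyl member's reaction runs forwards and the propyl member's backwards. On going from electronic energy to free energy the reaction energy of the propyl member shifts by +18.5 kcal/mol, the one of the trifluoromethyl member by +18.4 kcal/mol; with its sign, the difference is -3.3 kcal/mol before and -3.4 kcal/mol after the change, 0.1 kcal/mol apart. For this class the count runs over 434 pairs, which draw on 325 reactions: a pair's difference changes by a median of 0.4 kcal/mol, against 17.2 kcal/mol for a reaction energy alone, both as sizes; in eight pairs out of ten the change is 0.9 kcal/mol or less; a lower member can be named in electronic energy in 229 pairs: in free energy the same member is lower in 205, the other in none, and the call is too close in 24; this pair is one of the pairs counted for the class. If a further pair from the class is to be judged, carry the difference in electronic energy over unchanged; eight times out of ten the difference in free energy lies within 0.9 kcal/mol of that; in 205 of the 229 ranked pairs the lower member stays the same; a difference changes by 0.4 kcal/mol in the median, a reaction energy on its own shifts by 17.2 kcal/mol: at least twice as much; the counts compare one setting with the other and give no verdict on the harmonic treatment. For this pair the rule is off by 0.1 kcal/mol, a miss within the 0.9 kcal/mol that covers eight pairs in ten; and the trifluoromethyl member keeps the lower reaction energy from electronic energy to free energy.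

How often such an estimate holds was counted on some computed cases of the class; for further cases it may hold less often.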